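`C[N-:1][N+:3]#[C:8]C(F)(F)F.CC(=O)OC[C:5]#[C:7]C`

Bonds to make: C8-C7 and N1-C5, both new in `C[N-:1][N+:3]#[C:8]C(F)(F)F.CC(=O)OC[C:5]#[C:7]C>>CC(=O)OC[c:5]1[n:1](C)[n:3][c:8](C(F)(F)F)[c:7]1C`. No bond is drawn as breaking, and every atom of both partners is still there on the right. N3-N1 links the two nitrogens on both sides. C8-N3 and C7-C5 are each drawn triple on the left, and on the right both are bonds of the ring.

Now the atoms. In the left partner, N1, N3 and C8 form a chain. N1 holds the formal negative charge and carries a methyl group. N3 holds the formal positive charge and carries no substituent. C8 carries the trifluoromethyl group. In the other partner, C5 and C7 are the two alkyne carbons. C5 carries a methylene group with the ester oxygen on it, and C7 carries a methyl group. The two ends of the chain are the atoms that bond to the alkyne, so N1 ends up bonded to C5 and C8 to C7.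

The molecule on the right has a five-membered ring. Going round it: N1, N3, C8, C7, C5. All four substituents stay on their atoms, and both formal charges of the left partner are gone on the right.

The step drawn here, read from left to right, is a 1,3-dipolar cycloaddition of a nitrile imine to an alkyne.

Two things to settle for C8-C7 and N1-C5: the height of the barrier and the place of the transition state. Conventions for these notes: the level is B3LYP-D3(BJ)/def2-SVP in the gas phase and the energies are given in electronic energy, unless something else is named; a barrier is counted from the complex of the two partners. By bond order is meant the Wiberg bond order in the IAO basis, by charge the IAO charge.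

Look at the distances C8-C7 and N1-C5. 2% into the stretch of the path in which the bonds change, the electronic energy at B3LYP-D3(BJ)/def2-SVP in the gas phase stands at 8.6 kcal/mol above the complex of the two partners; C8-C7 is 2.54 Å long (bond order 0.08), N1-C5 is 2.70 Å long (0.07).

What barrier stands between the complex and the new bonds C8-C7 and N1-C5? The climb comes out as a barrier of 11.3 kcal/mol in electronic energy above the complex of the two partners at B3LYP-D3(BJ)/def2-SVP in the gas phase. Beside it stands a barrier of 13.8 kcal/mol in electronic energy above the complex of the two partners at ωB97M-V/def2-TZVP//B3LYP-D3(BJ)/def2-SVP in the gas phase.

Where does the transition state for forming C8-C7 and N1-C5 lie? The transition state lies at 20% of the stretch of the path in which the bonds change.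

How far have C8-C7 and N1-C5 come at that saddle point? The two forming bonds have made 16% of their change in bond order at the transition state, on average: by that measure (under 40% early, over 60% late) it is early; where it lies on the way, in per cent of the stretch, is another measure. The path has a single stage.

Look again at C8-C7 and N1-C5. 77% into the stretch of the path in which the bonds change, the electronic energy at B3LYP-D3(BJ)/def2-SVP in the gas phase stands at 51.6 kcal/mol below the complex of the two partners; C8-C7 is 1.55 Å long (bond order 1.08), N1-C5 is 1.78 Å long (0.91). At 77% of that stretch the path is not yet at its end: the energy there lies 57.2 kcal/mol above the minimum at the product end of the path. The step has a reaction energy in electronic energy between the minima at the two ends of the path at B3LYP-D3(BJ)/def2-SVP in the gas phase that comes to -108.8 kcal/mol.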